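`O=[C:6]1[O:2][C@@H:9]2[CH:3]=[CH:7][C@@:10]1(Cl)[CH:5]=[C:8]2c1cccs1`

Chlorine sits on C10 and a thiophene ring, joined through its carbon next to sulfur, sits on C8, the neighbour of C9, in the reactant of this step: `O=[C:6]1[O:2][C@@H:9]2[CH:3]=[CH:7][C@@:10]1(Cl)[CH:5]=[C:8]2c1cccs1>>O=[C:6]=[O:2].Cl[c:10]1[cH:7][cH:3][cH:9][c:8](-c2cccs2)[cH:5]1`. As drawn, from left to right, this step is a retro-Diels-Alder loss of carbon dioxide from the bicyclic adduct of a 2-pyrone and an alkyne.

How is the reactant built? C9 and C10 are its two bridgehead carbons, and three bridges of two atoms each run between them. One bridge is O2-C6: O2 is bound to C9, C6 is bound to C10, and C6 bears the carbonyl oxygen. The second bridge is C7-C3, drawn double, with C7 on C10 and C3 on C9. The third is C5-C8, also drawn double, with C5 on C10 and C8 on C9.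

What else stands on and around the reacting atoms? The four bonds of C10 go to chlorine, C6, C7 and C5, and this carbon bears no hydrogen. C9 bears one hydrogen beside its bonds to O2, C3 and C8. C3, C5 and C7 each carry one hydrogen, and C8 carries the thiophene ring.

Which bonds break? Two do: C10-C6 and C9-O2. No new bond joins atoms that were apart in the reactant.

Which atoms change their neighbours? C6 parts from C10 and keeps O2 and the carbonyl oxygen. O2 parts from C9 and keeps C6. C10 is left with chlorine, C7 and C5. C9 is left with its hydrogen, C3 and C8.

What leaves? The O2-C6 bridge departs whole with the carbonyl oxygen, as carbon dioxide, `O=[C:6]=[O:2]`, and O2-C6 rises to a double bond.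

What stays behind? The other two bridges and the two bridgeheads remain as one benzene ring, `Cl[c:10]1[cH:7][cH:3][cH:9][c:8](-c2cccs2)[cH:5]1`. C10-C7, C10-C5, C3-C9 and C9-C8, drawn single in the reactant, gain double-bond character. C7-C3 and C5-C8, drawn double in the reactant, are bonds of the benzene ring in the product.

Where do the groups end up? Chlorine stays on C10 and the thiophene ring stays on C8, and C5 stands between these two carbons in the product. C9 keeps its hydrogen. The thiophene ring itself is drawn alike on both sides of the reaction.

A bond's progress is the share made of its change in Wiberg bond order from end to end of the path; the energies, electronic, in the gas phase, at B3LYP-D3(BJ)/def2-SVP, count from the minimum at the reactant end of the path. The step has a barrier of 15.3 kcal/mol and a reaction energy of -55.7 kcal/mol. At the saddle point C10-C6 measures 1.83 Å (bond order 0.56) and C9-O2 measures 1.87 Å (bond order 0.48).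

On the mean the two breaking bonds have come 41% of their way at the saddle point; the 372 steps of its class computed alike show a median of 39%, eight of ten between 36% and 41%: this step lies at the upper edge of that span, within a point of its end. Halved at the median of their reaction energies, -53.4 kcal/mol, these steps show a median of 39% at the saddle points of the more downhill half and of 39% in the other half: within a point of each other: in this class the two halves do not part; this step is of the more downhill half. Three classes, computed alike and ordered by their median reaction energies, each with that median and, behind it, the median of how far the bonds have come at its saddle points: this step's class, 372 steps: -53.4 kcal/mol, 39%; a 1,3-dipolar cycloaddition of a sulfine (a thiocarbonyl oxide) to an alkene, 511 steps: -32.1 kcal/mol, 37%; a selenoxide syn elimination, 78 steps: -6.5 kcal/mol, 46%. Of every 100 steps of this step's class 0 have the bond in C10-C6's place further along at the saddle point, 83 the one in C9-O2's place, and in 17 the two are level or no call can be made; for this step no call can be made. On a next step of this step's class allow for 3 points to either side of the class's median: eight of ten or more of its steps lie within that. At the more reliable ωB97M-V/def2-TZVP the median reaction energy for the 1,3-dipolar cycloaddition of a sulfine to an alkene would be about -28 kcal/mol in place of -32.1 kcal/mol.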